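The 3-cyanophenyl member: `N#Cc1cccc([C:3]2=[CH:7][CH2:2][CH2:8]2)c1>>N#Cc1cccc([C:3]([CH:7]=[CH2:2])=[CH2:8])c1`. The trifluoroacetyl member: `O=C(C(F)(F)F)[C:3]1=[CH:7][CH2:2][CH2:8]1>>O=C(C(F)(F)F)[C:3]([CH:7]=[CH2:2])=[CH2:8]`. The two reactions drawn here belong to one class: read from left to right, each is an electrocyclic ring opening of a cyclobutene.

The single change between the two structures is the group on C3. In the 3-cyanophenyl member that group is a benzene ring joined to C3 through one ring carbon, with a cyano group meta to the point of attachment. In the trifluoroacetyl member it is a carbonyl group whose carbon is bonded to C3 and carries a trifluoromethyl group. The remainder of each reactant is a cyclobutene, a four-membered carbon ring. Its atoms run C3, C7, C2, C8 and back to C3: C3 and C7 share the double bond, C7 bears one hydrogen, and C2 and C8 are methylene carbons. In both reactions one bond breaks, C2-C8, the ring bond opposite the double bond. C7-C3 drops to a single bond, C2-C7 rises to a double bond, and C3-C8 rises to a double bond. The varied group stands on C3, a ring atom whose bonds to C7 and C8 both change, and C3 is bonded to C8, one end of the breaking bond. Each product is an open-chain diene with C8 and C2 as terminal methylene carbons and the group on the inner carbon C3: an aryl diene in the 3-cyanophenyl member, a trifluoromethyl ketone in the trifluoroacetyl member.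

The two barriers have the same kind of zero: the reactant at its lowest located minimum; one set of geometries, from B3LYP-D3(BJ)/def2-SVP, serves both levels; every barrier below is an electronic energy in the gas phase; which barrier is the lower is said only for gaps over 1.0 kcal/mol. For the 3-cyanophenyl member the barrier at B3LYP-D3(BJ)/def2-SVP is 35.4 kcal/mol, for the trifluoroacetyl member it is 34.1 kcal/mol: the trifluoroacetyl member has the lower barrier, by 1.3 kcal/mol. At ωB97M-V/def2-TZVP the calculation gives 37.1 kcal/mol for the 3-cyanophenyl member and 36.1 kcal/mol for the trifluoroacetyl member; with 1.0 kcal/mol between the two, the barriers are too close to call. The 3-cyanophenyl member's barrier moves by +1.7 kcal/mol from B3LYP-D3(BJ)/def2-SVP to ωB97M-V/def2-TZVP, the trifluoroacetyl member's by +2.0 kcal/mol; the gap, the trifluoroacetyl member's barrier less the 3-cyanophenyl member's, goes from -1.3 kcal/mol to -1.0 kcal/mol: a move of 0.3 kcal/mol. For the 177 pairs counted in this class, which 120 reactions make up, barriers move by 2.3 kcal/mol in the median, gaps by 0.3 kcal/mol, each taken without its sign; in eight of ten pairs the gap moves by 1.1 kcal/mol at most; among the 110 pairs with a called gap at B3LYP-D3(BJ)/def2-SVP the order is the same at ωB97M-V/def2-TZVP for 99, the other way round for none and too close to call for 11; the count takes in this pair too. Turning to a further pair of the class, the estimate of the gap at ωB97M-V/def2-TZVP is the gap at B3LYP-D3(BJ)/def2-SVP, to within 1.1 kcal/mol in eight cases of ten; a barrier by itself moves by 2.3 kcal/mol in the median, at least twice as far as a gap (0.3 kcal/mol); what is counted is what the change of level does to a pair's gap, not the error of either level. This pair's own move of the gap, 0.3 kcal/mol, lies within the 1.1 kcal/mol that covers eight cases of ten; the trifluoroacetyl member has the lower barrier at B3LYP-D3(BJ)/def2-SVP; at ωB97M-V/def2-TZVP the two are too close to call.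

How often such an estimate holds was counted on some computed cases of the class; for further cases it may hold less often.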